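From `C[N+:5](=[CH2:6])[N-:4]C(=O)C(F)(F)F.C/[CH:8]=[CH:7]\CC#N>>C[N:5]1[CH2:6][C@@H:8](C)[C@@H:7](CC#N)[N:4]1C(=O)C(F)(F)F`, the bonds to make are C6-C8 and N4-C7, and the bonds to give up are the second bonds of the double bonds C6-N5 and C8-C7.

As drawn, from left to right, this step is a 1,3-dipolar cycloaddition of an azomethine imine to an alkene.

On the left, the first molecule is the azomethine imine. Its middle atom, N5, carries a methyl group and a formal positive charge, and it is double-bonded to the methylene carbon C6. Its other end, N4, carries a formal negative charge and a trifluoroacetyl group. The second molecule is an open-chain alkene with a cis double bond between C7 and C8. C8 bears a methyl group and one hydrogen. C7 bears one hydrogen and a cyanomethyl group.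

On the right stands a single molecule built on a saturated ring of five atoms, two nitrogens next to each other and three carbons. The new bond C6-C8 joins the methylene end of the azomethine imine to the alkene carbon with the methyl group. The new bond N4-C7 joins the acylated nitrogen to the alkene carbon with the cyanomethyl group. C6-N5 drops to a single bond, and C8-C7 drops to a single bond. Both formal charges are gone. N4 now has three bonds to heavy atoms, to N5, C7 and the carbonyl carbon, and N5 has three as well, to its methyl carbon, C6 and N4. C7 and C8 turn from alkene carbons into ring carbons with four single bonds each, and the product is drawn with a defined configuration at both.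

Each reaction energy is taken between the separate, relaxed molecules of the two sides; both levels are run on one set of geometries, from B3LYP-D3(BJ)/def2-SVP; electronic energies in the gas phase are used throughout. For this step the calculation gives a reaction energy of -43.8 kcal/mol at M06-2X/def2-TZVP and of -46.4 kcal/mol at ωB97M-V/def2-TZVP, a shift of -2.6 kcal/mol. Over 238 counted steps of this class, the shift has its median at -2.9 kcal/mol; -3.4 kcal/mol to -2.3 kcal/mol holds eight of ten; this step, one of those counted, lies inside that span. With a further step of this class in hand, the class's rule gives its reaction energy at ωB97M-V/def2-TZVP as the one at M06-2X/def2-TZVP less 2.9 kcal/mol; the margin is 0.6 kcal/mol, that span's farthest reach from its median; that margin is on the change of level alone. For this step the rule yields -43.8 kcal/mol less 2.9 kcal/mol, that is -46.7 kcal/mol; at ωB97M-V/def2-TZVP the calculation gives -46.4 kcal/mol, a gap of 0.3 kcal/mol, inside the margin.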